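`COC(=O)C[NH+:5](CC(=O)OC)[BH3-:6].[CH2:1]=[O:9]>>COC(=O)C[N:5](CC(=O)OC)[BH2:6].[CH3:1][OH:9]`

`C1CC1[NH+:5](C1CC1)[BH3-:6].[CH2:1]=[O:9]>>C1CC1[N:5](C1CC1)[BH2:6].[CH3:1][OH:9]`

Taken from left to right as drawn, the one reaction is a transfer of two hydrogens from an amine borane to a carbonyl group and so is the other.

The single change between the two structures is the group on N5: two (methoxycarbonyl)methyl groups in the (methoxycarbonyl)methyl member, two cyclopropyl groups in the cyclopropyl member. On the left-hand side of each reaction stand two molecules. One is an amine borane, with N5 bonded to B6, H5 on N5 and H6 on B6; N5 bears a formal positive charge and B6 a formal negative charge. The other is formaldehyde, with a double bond between C1 and O9. On the right-hand side stand an aminoborane and methanol, and neither carries a formal charge. The right-hand side has two bonds that the left-hand side lacks: H5-O9 and H6-C1. Two bonds are gone: H5-N5 and B6-H6. C1-O9 drops to a single bond. In both members the changed group stands on N5 on each side of the reaction, and N5 is an atom whose bonds change. Each (methoxycarbonyl)methyl group is bonded to N5 through its methylene carbon, with the ester group further off; each cyclopropyl group is bonded to N5 through a carbon of its three-membered ring. That attaching carbon lies two bonds from B6.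

Two reaction energies within 1.0 kcal/mol of each other are too close to call; otherwise the more negative one is named as the lower; structures are not part of the comparison: reactants and products are those optimised at B3LYP-D3(BJ)/def2-SVP for both levels; only the level changes; the reaction energies stay electronic and in the gas phase; for both members the reaction energy is taken between the separate, relaxed molecules of the two sides, right-hand side less left-hand side.

At M06-2X/def2-TZVP the (methoxycarbonyl)methyl member shows a reaction energy of -27.9 kcal/mol, the cyclopropyl member one of -30.0 kcal/mol: a difference of 2.1 kcal/mol, and the cyclopropyl member lies lower.

At ωB97M-V/def2-TZVP, -25.5 kcal/mol is computed as the reaction energy of the (methoxycarbonyl)methyl member, -27.6 kcal/mol as that of the cyclopropyl member: the cyclopropyl member is lower in reaction energy by 2.1 kcal/mol.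

The difference, the cyclopropyl member's reaction energy less the (methoxycarbonyl)methyl member's, is itself a reaction energy: that of a formal exchange, the cyclopropyl member's reaction run forwards and the (methoxycarbonyl)methyl member's run backwards.

On going from M06-2X/def2-TZVP to ωB97M-V/def2-TZVP the reaction energy of the (methoxycarbonyl)methyl member shifts by +2.4 kcal/mol, the one of the cyclopropyl member by +2.4 kcal/mol; the difference is -2.1 kcal/mol both times: unchanged to the tenth.

Within the class (271 counted pairs from 249 reactions), this change of level shifts a reaction energy by 2.3 kcal/mol and the difference within a pair by 0.1 kcal/mol, median sizes; in eight pairs out of ten the difference changes by at most 0.3 kcal/mol; ranking is possible at M06-2X/def2-TZVP for 196 pairs: at ωB97M-V/def2-TZVP the ranking comes out the same in 191, opposite in none, too close to call in 5; this pair is part of that count.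

For one more pair from the class, no correction is applied: the difference at M06-2X/def2-TZVP is taken over at ωB97M-V/def2-TZVP, and eight times out of ten that misses by 0.3 kcal/mol or less; in 191 of the 196 ranked pairs the lower member stays the same; single reaction energies are shifted at least twice as much, 2.3 kcal/mol against 0.1 kcal/mol in the median; the counts compare one setting with the other and give no verdict on either level.

In this pair the difference is the same to the tenth at both settings, within the rule's 0.3 kcal/mol; at M06-2X/def2-TZVP as at ωB97M-V/def2-TZVP, the lower reaction energy belongs to the cyclopropyl member.

How often such an estimate holds was counted on some computed cases of the class; for further cases it may hold less often.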